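`C[Si](C)(C)Cc1ccc(-[c:4]2[n:6][s:8][c:3](=O)[o:5]2)s1`

The bonds at stake are C4-O5 and S8-C3, both of which have to break, in the step `C[Si](C)(C)Cc1ccc(-[c:4]2[n:6][s:8][c:3](=O)[o:5]2)s1>>C[Si](C)(C)Cc1ccc([C:4]#[N+:6][S-:8])s1.O=[C:3]=[O:5]`. The step drawn here, read from left to right, is a loss of carbon dioxide from a 1,3,4-oxathiazol-2-one to a nitrile sulfide.

The reactant, `C[Si](C)(C)Cc1ccc(-[c:4]2[n:6][s:8][c:3](=O)[o:5]2)s1`, carries a five-membered ring whose atoms run in sequence C4, N6, S8, C3 and O5, with O5 closing back onto C4. Cutting C4-O5 and S8-C3 opens that ring at two places and leaves two fragments: C3 and O5 on one side, and C4, N6 and S8 on the other. The drawing asks for no new bond between atoms that were apart. All that remains to be done is a change of order within the two fragments. C3-O5, a single bond in the ring as drawn, rises to a double bond. Together with the carbonyl oxygen that C3 already holds, this gives `O=C=O`, carbon dioxide. C4-N6, the double bond of the ring, stands as a triple bond in the other product, `C[Si](C)(C)Cc1ccc([C:4]#[N+:6][S-:8])s1`. N6 and S8 stay bonded to each other, and that product carries formal charges absent from the reactant: plus on N6, minus on S8.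

Now for what the reacting atoms bear. C3 holds the carbonyl oxygen and, beyond that, only its ring neighbours S8 and O5. C4 holds the one substituent on the ring, a thiophene ring attached through a carbon next to the thiophene sulfur. The other carbon next to that sulfur carries a trimethylsilylmethyl group, a methylene linking the thiophene to a silicon with three methyl groups. N6, S8 and O5 carry no substituent, and none of the labelled atoms bears a hydrogen. The thiophene ring and the silyl group pass into the nitrile sulfide with their bonds as drawn, and they stay attached through C4 to N6 and S8.

How high is the saddle point between these structures, and how far along the path do C4-O5 and S8-C3 stand there?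

Energies are electronic, at B3LYP-D3(BJ)/def2-SVP in the gas phase, counted from the minimum at the reactant end of the path; how far a bond has come means the share made of its change in Wiberg bond order between the path's two ends. 33.3 kcal/mol is the barrier, +7.8 kcal/mol the reaction energy. At the saddle point C4-O5 measures 2.05 Å (bond order 0.27) and S8-C3 measures 2.17 Å (bond order 0.54). On the mean the two breaking bonds have come 61% of their way at the saddle point; the 44 steps of its class computed alike show a median of 62%, eight of ten between 61% and 63%: this step lies at the lower edge of that span, within a point of its end. Cut in two at their median reaction energy, +8.6 kcal/mol, these steps stand so: the less uphill half has its saddle points at a median of 62%, the other half at 62%: within a point of each other: in this class the two halves do not part; this step is of the less uphill half. Its class beside two others computed alike, in the order of their median reaction energies; each gives that median and the median of how far the bonds have come at the saddle points: 233 steps of the kind a 1,3-dipolar cycloaddition of a diazo compound to an alkyne: -44.0 kcal/mol, 27%; 68 steps of the kind a [2+2] cycloaddition of two ketenes to a cyclobutane-1,3-dione: -27.8 kcal/mol, 39%; this step's own class, 44 steps: +8.6 kcal/mol, 62%. Of every 100 steps of this step's class 100 have the bond in C4-O5's place further along at the saddle point, 0 the one in S8-C3's place, and in 0 the two are level or no call can be made; in this step C4-O5 is the further along. In this step's class the bonds have come within one point of the class's median in eight of ten or more of the steps: so much to allow for on a next step of the class. On the same geometries the more reliable ωB97M-V/def2-TZVP gives this step a barrier of 41.0 kcal/mol and a reaction energy of +17.5 kcal/mol. At ωB97M-V/def2-TZVP the median reaction energy for this step's class would be about +18 kcal/mol in place of +8.6 kcal/mol.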